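A: The forecaster saw the drawn structures, the bonds that change, the level and the medium. It saw no number of the calculation, and it was asked for a barrier, two distances and the look of the transition state.

B: Show me the step as it saw it.

A: `[H]/N=[C:9](/C)[NH:4][C:5]#[N:3]>>[H]/N=[C:9](/C)[N:3]=[C:5]=[NH:4]`

B: Read it for me.

A: C9 carries a methyl group and an imino nitrogen, and it is bonded to N4. N4 bears a hydrogen and also holds C5, and C5 is triply bonded to N3. On the right of the arrow C9 sits on N3, and N4, C5 and N3 make a chain of two double bonds.

B: Which bonds change?

A: N4-C9 breaks and C9-N3 forms. N4-C5 rises to a double bond, and C5-N3 goes from a triple to a double bond. The reacting atoms C9, N4, C5 and N3 form a ring of four atoms at the transition state.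

B: What did the forecaster make of that ring?

A: The forecaster pictured C9 partly bonded to both nitrogens at once. It reasoned that a carbon group shifting across this unit should be electronically disfavoured. It also thought the bridge should be geometrically cramped, since C9 would have to span two atoms set close together.

B: Did it look to the groups for relief?

A: The forecaster judged that they would offer little. It argued that an amidine carbon would be a poor migrator. It expected the lone pair on N4 to be conjugated into the amidine and the cyano group, which should raise the cost of breaking N4-C9.

B: And the position of the saddle point along the path?

A: The forecaster expected the product to lie somewhat uphill of the reactant. It concluded that the transition state should therefore be late. It expected the new C9-N3 bond to be a little shorter there than the partly broken N4-C9 bond, and it guessed a figure for each of the two and for the barrier.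

B: Then to the calculation. What are its terms?

A: The level is ωB97M-V/def2-TZVP//B3LYP-D3(BJ)/def2-SVP in the gas phase and the energies are given in electronic energy, unless something else is named; a barrier is counted from the minimum at the reactant end of the path.

B: How high is the climb for this shift?

A: On the geometries optimised at B3LYP-D3(BJ)/def2-SVP, the saddle point's and those of the minima on both sides, the barrier in electronic energy above the minimum at the reactant end of the path in the gas phase comes to 67.3 kcal/mol at B3LYP-D3(BJ)/def2-SVP, 66.5 kcal/mol at M06-2X/def2-TZVP and 65.7 kcal/mol at ωB97M-V/def2-TZVP. The blind forecast of 46.0 kcal/mol for the barrier in electronic energy above the minimum at the reactant end of the path at ωB97M-V/def2-TZVP//B3LYP-D3(BJ)/def2-SVP in the gas phase lies 19.7 kcal/mol under the calculated value.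

B: And the energy between the two ends?

A: Next comes a 3.7 kcal/mol reaction energy in electronic energy between the minima at the two ends of the path at ωB97M-V/def2-TZVP//B3LYP-D3(BJ)/def2-SVP in the gas phase.

B: Now the bond that forms. Where does it end up, and where does it stand at the top of the climb?

A: The new bond comes out as C9-N3 at 1.42 Å at the product end of the path. The saddle geometry has C9-N3 at 2.40 Å at the transition state. The forecast of 1.78 Å for C9-N3 is 0.62 Å shorter than the calculated value.

B: The bond that goes?

A: It starts as N4-C9 at 1.42 Å at the reactant end of the path. At the top of the climb the optimised structure has N4-C9 at 2.33 Å at the transition state. The forecast of 1.86 Å for N4-C9 is 0.47 Å shorter than the calculated value.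

B: Which of the two is the shorter there?

A: N4-C9 at the transition state, 2.33 Å, is shorter than C9-N3, 2.40 Å.

B: What motion carries the atoms across?

A: The calculation finds a single imaginary frequency of 526i cm-1. C9-N3 makes up 48% of the stretching of the two forming and breaking bonds in the imaginary mode, and N4-C9 makes up 52% of the stretching of the two forming and breaking bonds in the imaginary mode.

B: And the electrons? Give me the terms first.

A: Bond orders are Wiberg bond orders in the IAO basis and charges are IAO charges, at B3LYP-D3(BJ)/def2-SVP.

B: What do the four changing bonds show?

A: The two bonds to C9 show a bond order of 0.13 for C9-N3 at the transition state and a bond order of 0.17 for N4-C9. Along the chain through C5 stand a bond order of 1.45 for N4-C5 and a bond order of 2.33 for C5-N3.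

B: Charges on the three atoms that matter?

A: For C9 the calculation sets C9 with a charge of 0.28 e at the reactant end of the path against C9 with a charge of 0.40 e at the transition state. For N4 the pair is N4 with a charge of -0.32 e at the reactant end of the path and N4 with a charge of -0.60 e at the transition state. For N3 the pair is N3 with a charge of -0.27 e at the reactant end of the path and N3 with a charge of -0.45 e at the transition state.

B: How does the sequence run?

A: The path runs in one stage, and along the path N4-C9 changes before C9-N3. The computed structure carries a synchronicity of 0.21 at the transition state. N4-C9 stands at 86% of its change in bond order at the transition state. C9-N3 stands at 10% of its change in bond order. The two forming and breaking bonds have made 48% of their change in bond order on average.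

B: So where on the path does the saddle point sit?

A: The blind forecast that the transition state would be late does not hold: the transition state is central.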